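The methyl group on the ring is what the forecaster thought about first. Let us put the whole step on the board, so that we all look at the same drawing: `C[C:7]1=[CH:1]CC[CH:6]=[CH:3]1.FC(F)[CH:8]=[O:4]>>C[C:7]1=[CH:3][C@H:6]2CC[C@@H:1]1[C@@H:8](C(F)F)[O:4]2`. The step drawn here, read from left to right, is a hetero-Diels-Alder reaction of a diene with a heterodienophile. To keep our names straight, partner A is `C[C:7]1=[CH:1]CC[CH:6]=[CH:3]1`, which bears C1, C3, C6 and C7, and partner B is `[O:4]=[CH:8]C(F)F`, which bears O4 and C8.

We walk round partner A with a finger. It is a six-membered ring with two double bonds, one between C7 and C1 and the other between C3 and C6, and a single bond links C7 to C3. The methyl group stands on C7, and two methylene groups close the ring between C1 and C6. Partner B has a carbon-oxygen double bond between C8 and O4, and the difluoromethyl group stands on C8. The product tells us what has to change. Two bonds form, C1-C8 and C6-O4. C1-C7 drops to a single bond, C3-C6 drops to a single bond, C8-O4 drops to a single bond, and C7-C3 rises to a double bond. In the drawn product, C1 and C6 are the bridgeheads of a bicycle with three two-atom bridges: the two methylene groups, then C3 and C7, then O4 and C8.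

Now we go back to the forecaster's reasoning. The forecaster reasoned that the methyl group on C7 should enrich the diene and concentrate its highest occupied orbital on C1. It reasoned that the difluoromethyl group would pull density from C8 and leave O4 as the nucleophilic end. It concluded that C1 should pair with C8 and that this carbon-carbon bond should run in front. So at the transition state C1-C8 was expected to be close to a forming bond, and C6-O4 was expected to remain stretched. The forecaster judged that the carbonyl would be a poor dienophile even with fluorine on board. It expected the methylated diene and the fluorine to offset that cost, and a single figure for the barrier should come from those two pulls. The forecaster assumed that two new sigma bonds and a rigid bicycle would make the step exothermic. It concluded that the transition state should be central with one bond developed and the other not.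

We turn to the optimised saddle point and start at the carbon end. The optimised structure has a C1-C8 distance of 2.03 Å at the transition state. The forecast of 2.05 Å for C1-C8 was 0.02 Å too long, which counts as a hit. At the oxygen end, the same structure has a C6-O4 distance of 2.16 Å. The forecast of 2.35 Å for C6-O4 was 0.19 Å too long. For scale, the finished bicycle has a C1-C8 distance of 1.54 Å at the product end of the path and a C6-O4 distance of 1.45 Å.

Lengths leave open how much of each bond is there, so we bring in bond orders. The bond orders are of Wiberg's kind, in the IAO basis and the charges are IAO charges, at B3LYP-D3(BJ)/def2-SVP. The diene part of the frame has C7-C3 with a bond order of 1.36 at the transition state, C1-C7 with a bond order of 1.35 and C3-C6 with a bond order of 1.50. The carbonyl has C8-O4 with a bond order of 1.46. The two new contacts carry C1-C8 with a bond order of 0.46 and C6-O4 with a bond order of 0.26. C1-C8 has covered 47% of the way to its product bond order, and C6-O4 has covered 28% of the way to its product bond order. On average the two forming bonds stand at 37% of their change in bond order. The calculation also gives a synchronicity of 0.75 at the transition state. The blind forecast that the transition state would be central does not hold: the saddle point is early. The path has a single stage.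

Next we follow the charge between the partners. Partner A has given up 0.30 e of charge at the transition state, and partner B has taken up 0.30 e of charge at the transition state. One diene terminus shows -0.16 e on C1 at the reactant end of the path and -0.14 e on C1 at the transition state. The other terminus shows -0.11 e on C6 at the reactant end of the path and 0.02 e on C6 at the transition state. The carbonyl carbon has 0.24 e on C8 at the reactant end of the path and 0.13 e on C8 at the transition state. The oxygen has -0.35 e on O4 at the reactant end of the path and -0.47 e on O4 at the transition state.

That leaves the energy of the step, the question we have been saving. The setting, unless another is named: electronic energy with zero-point energy, ωB97M-V/def2-TZVP//B3LYP-D3(BJ)/def2-SVP, the gas phase, with a barrier measured from the separated molecules. Across the whole step, the calculation has a -24.3 kcal/mol reaction energy between the separate, relaxed molecules of the two sides, in electronic energy with zero-point energy at ωB97M-V/def2-TZVP//B3LYP-D3(BJ)/def2-SVP in the gas phase. We try other surroundings for the saddle point next. At B3LYP-D3(BJ)/def2-SVP, in electronic energy, the SMD (solvation model based on density) continuum model of acetonitrile in place of the gas phase moves the barrier, counted from the separated molecules, by 0.1 kcal/mol: the two values count as about the same. At B3LYP-D3(BJ)/def2-SVP, in electronic energy, the SMD (solvation model based on density) continuum model of toluene in place of the gas phase moves the barrier, counted from the separated molecules, by 0.7 kcal/mol: the two values count as about the same. We come now to the height of the saddle point. In the calculation, level after level on the same structures (the saddle point and the minima on both sides, from B3LYP-D3(BJ)/def2-SVP), the barrier in electronic energy with zero-point energy above the separated molecules in the gas phase reads 10.4 kcal/mol at B3LYP-D3(BJ)/def2-SVP, 9.8 kcal/mol at B3LYP-D3(BJ)/6-31G(d), 8.6 kcal/mol at PBE0-D3(BJ)/def2-SVP, 18.9 kcal/mol at ωB97X-D/def2-TZVP and 16.8 kcal/mol at ωB97M-V/def2-TZVP. The blind forecast of 24.0 kcal/mol for the barrier in electronic energy with zero-point energy above the separated molecules at ωB97M-V/def2-TZVP//B3LYP-D3(BJ)/def2-SVP in the gas phase was 7.2 kcal/mol too high.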